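When this dipole with an ethyl group meets an alkyne carrying a pyridine ring, which way round does the new ring close?

Let us begin with the two molecules as drawn and see what sits on each reacting atom. The dipole is `CC[C:4]#[N+:7][CH2-:8]`. Its C4 carries the ethyl group and is drawn with a triple bond to N7, which bears the formal positive charge. N7 is joined in turn to C8, a methylene end with the formal negative charge. The alkyne is `c1cncc([C:3]#[CH:6])c1`. Its triple bond runs from C3, which carries the pyridine ring, to C6, which carries one hydrogen. So the dipole offers two carbon ends, C4 and C8, and the alkyne offers two carbon ends, C3 and C6, each with its own neighbours.

Now pair the ends, and take your time over this, because everything else depends on it. There are two ways to do it, and in each of them two new carbon-carbon bonds form. The name of a path tells you where the substituted carbon of the dipole, C4, ends up: at the unsubstituted or at the substituted carbon of the alkyne.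

The substituted carbon at unsubstituted carbon path is drawn as `CC[C:4]#[N+:7][CH2-:8].c1cncc([C:3]#[CH:6])c1>>CC[C:4]1=[N:7][CH2:8][C:3](c2cccnc2)=[CH:6]1`. Here C4-C6 forms and C8-C3 forms. In its product, `CC[C:4]1=[N:7][CH2:8][C:3](c2cccnc2)=[CH:6]1`, C6 stands between the carbon with the ethyl group and the carbon with the pyridine ring.

The substituted carbon at substituted carbon path is drawn as `CC[C:4]#[N+:7][CH2-:8].c1cncc([C:3]#[CH:6])c1>>CC[C:4]1=[N:7][CH2:8][CH:6]=[C:3]1c1cccnc1`. Here C4-C3 forms and C8-C6 forms. In its product, `CCC1=NCC=C1c1cccnc1`, the ethyl group and the pyridine ring stand on neighbouring ring atoms.

Each product is drawn with a five-membered ring holding one nitrogen. In both, the old triple bond of the alkyne appears as a ring double bond, and C4 is drawn with a double bond to N7. The two paths therefore share their atoms and differ only in the pairing.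

What might the structures alone lead you to think? The forecaster reasoned that C8 would be the dominant nucleophilic end of the dipole, which is probably mistaken: in a simple nitrile ylide like this one, the more nucleophilic end is usually the nitrile carbon, C4. It reasoned that the pyridine ring would polarise the triple bond and that C6 would be the most electrophilic alkyne carbon. From these premises, the forecaster expected that C8 meeting C6 would give the best overlap. The forecaster expected that the substituted carbon at substituted carbon path would have the lower barrier.

The level is ωB97M-V/def2-TZVP//B3LYP-D3(BJ)/def2-SVP in the gas phase, the energies are given in electronic energy and a barrier is counted from the separated molecules, unless something else is named. On the barriers, the blind forecast that the substituted carbon at substituted carbon path would have the lower barrier does not hold: the barrier in electronic energy above the separated molecules at ωB97M-V/def2-TZVP//B3LYP-D3(BJ)/def2-SVP in the gas phase on the substituted carbon at unsubstituted carbon path, 7.2 kcal/mol, and that on the substituted carbon at substituted carbon path, 6.3 kcal/mol, are about the same.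

Now take each saddle point in turn and look at the two forming bonds. For the pairing of C4 with C6, C4-C6 at the transition state of the substituted carbon at unsubstituted carbon path, 2.34 Å, is shorter than C8-C3, 2.68 Å. The pairing of C4 with C3 has lengths of 2.50 Å for C4-C3 and 2.47 Å for C8-C6 at the transition state of the substituted carbon at substituted carbon path.

How far apart do the two barriers stand? The barrier in electronic energy above the separated molecules at ωB97M-V/def2-TZVP//B3LYP-D3(BJ)/def2-SVP in the gas phase of the substituted carbon at substituted carbon path and that of the substituted carbon at unsubstituted carbon path lie 0.9 kcal/mol apart, which counts as about the same. On the question you asked, the substituted carbon at substituted carbon path and the substituted carbon at unsubstituted carbon path lie too close to name a winner.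

Next we can compare the electrons at the two saddle points, and for that we need one definition: by bond order is meant the Wiberg bond order in the IAO basis, by charge the IAO charge, at B3LYP-D3(BJ)/def2-SVP. Start with the carbon that bears the ethyl group: the charge on C4 at the transition state of the substituted carbon at unsubstituted carbon path, 0.06 e, and that at the transition state of the substituted carbon at substituted carbon path, 0.06 e, are about the same. The methylene end shows C8 with a charge of -0.25 e at the transition state of the substituted carbon at unsubstituted carbon path, and on the other path it shows C8 with a charge of -0.27 e at the transition state of the substituted carbon at substituted carbon path.

And where do the saddle points lie along their paths? The transition state is early in both paths.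

What about the two products themselves? The reaction energy in electronic energy between the separate, relaxed molecules of the two sides at ωB97M-V/def2-TZVP//B3LYP-D3(BJ)/def2-SVP in the gas phase on the substituted carbon at substituted carbon path, -96.2 kcal/mol, is higher than that on the substituted carbon at unsubstituted carbon path, -97.4 kcal/mol.

A second reading of the two barriers comes from the method used for the geometries: the barrier in electronic energy above the separated molecules at B3LYP-D3(BJ)/def2-SVP in the gas phase on the substituted carbon at unsubstituted carbon path, 3.4 kcal/mol, and that on the substituted carbon at substituted carbon path, 3.2 kcal/mol, are about the same.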